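Notes to self on `O=[c:6]1[o:9][c:4](-c2ccc(-c3cccc(F)c3)o2)[n:5][s:2]1>>O=[C:6]=[O:9].Fc1cccc(-c2ccc([C:4]#[N+:5][S-:2])o2)c1`. C4-O9 and S2-C6 break, and no new bond forms between atoms that were apart. C4-N5 and C6-O9 stay bonded but gain order. Walk round the reactant `O=[c:6]1[o:9][c:4](-c2ccc(-c3cccc(F)c3)o2)[n:5][s:2]1` slowly. Its heterocycle has five ring atoms. C6 is the carbonyl carbon: it carries the oxygen outside the ring and is bonded to S2 and O9. O9 bridges C6 and C4. C4 is double-bonded to N5 and carries the furan substituent. N5 is joined to S2, and S2 closes the ring back to C6.

Now cut it. Breaking C4-O9 and S2-C6 opens the ring at two places, and the fragments part as two molecules. C6 leaves with O9 and with its carbonyl oxygen, and C6-O9 rises to a double bond: that fragment is carbon dioxide, `O=[C:6]=[O:9]`. The other fragment keeps C4, N5 and S2 in a chain: the nitrile sulfide `Fc1cccc(-c2ccc([C:4]#[N+:5][S-:2])o2)c1`. As drawn there, N5 bears a formal positive charge and S2 a formal negative charge. The C4-N5 link is double in the ring and triple in this product, and the nitrogen-sulfur link stays single throughout. C4 gives up O9 and takes a third bond to N5. S2 gives up C6 and ends with a single bond to N5 alone.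

The aryl part is a spectator as drawn: a furan joined to C4 through one of the two carbons next to the furan oxygen, with a fluorophenyl ring on the other such carbon, fluorine meta to the furan link. None of those bonds is among the ones that change. The change in bonds is confined to the five ring atoms.

How high is the saddle point between these ends? Each number in a solvent rests on single points at the gas-phase geometries, in electronic energy at B3LYP-D3(BJ)/def2-SVP, and is set against the gas phase; the barrier is counted from the minimum at the reactant end of the path; up to 0.5 kcal/mol counts as about the same. The calculation finds a barrier of 35.2 kcal/mol in the gas phase for this step. Acetonitrile lowers the barrier by 0.3 kcal/mol in the conductor-like model and lowers it by 0.6 kcal/mol in SMD: the first counts as about the same as in the gas phase. Toluene lowers the barrier by 0.1 kcal/mol in the conductor-like model and lowers it by 0.6 kcal/mol in SMD: the first counts as about the same as in the gas phase. Between the two solvents in the conductor-like model the barrier differs by 0.2 kcal/mol, which counts as about the same. By charge is meant the IAO charge. The labelled atoms are, as drawn, the ring atoms S2, C4, N5, C6 and O9, with C4-O9 and S2-C6 breaking and C4-N5 and C6-O9 gaining bond order. Signs aside, the labelled atoms bear 0.19 e less charge at the transition state than at the reactant end of the path. In every 100 steps computed alike whose labelled atoms bear over 0.10 e less charge, signs aside, at the transition state, acetonitrile in the conductor-like model lowers the barrier in 31, raises it in 34 and leaves it about the same in 35: this step belongs to the 35 with about the same barrier; in SMD acetonitrile lowers this step's barrier. This step's gas-phase barrier is better taken from ωB97M-V/def2-TZVP, which on the same geometries gives 43.4 kcal/mol.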